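Let us start with what is on the board. The reactant is `CC(=O)NOC(=O)O`, and with labels on the reacting atoms it reads `C[C:7](N[O:3][C:5](=O)O)=[O:9]`. C7 is the carbonyl carbon of the acetamide part: it bears a methyl group, the double-bonded oxygen O9 and the nitrogen. The nitrogen is joined to O3, and O3 is joined to C5. C5 is the carbon of the carbonic acid end and carries its own carbonyl oxygen and a hydroxyl group. The product is `C[C@:7]1([O:9][C:5](=O)O)N[O:3]1`. In it C7, the nitrogen and O3 make a ring of three atoms, and the carbonic acid group hangs from O9.

So we can list what must happen. C7-O3 forms. C5-O9 forms. C5-O3 breaks. C7-O9 drops to a single bond. At the transition state the reacting atoms C7, O3, C5 and O9 form a ring of four atoms.

Now to what one would expect from the drawing alone. The forecaster reasoned that O9 would add to C5 while C7 still kept its amide character. It thought that C5-O3 would then give way because the oxygen on nitrogen should be the best leaving group on C5. The forecaster argued that O3 could close onto C7 only once it was released, so that the breaking of C5-O3 should precede the forming of C7-O3. The forecaster pictured a shallow region between the transfer of the acyl group and the ring closure, so the path should show two stages. It reasoned that the product gives up amide conjugation and builds a small ring with two heteroatoms, so the transition state should sit late. The barrier was expected to be large.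

Before we walk the path, two conventions. For the energies, barriers are counted from the minimum at the reactant end of the path; unless something else is named they are given in electronic energy, in the gas phase, at B3LYP-D3(BJ)/def2-SVP. For the bonds, bond orders are Wiberg bond orders in the IAO basis.

We begin on the way up and look at the four-membered arrangement, at the two contacts that are to become bonds and at the bond that is to go: 26% into the stretch of the path in which the bonds change, the electronic energy at B3LYP-D3(BJ)/def2-SVP in the gas phase stands at 67.6 kcal/mol above the minimum at the reactant end of the path; C7-O3 is 1.81 Å long (bond order 0.27), C5-O9 is 1.92 Å long (0.24), C5-O3 is 1.63 Å long (0.65).

Where does the top lie? In the calculation the transition state comes at 38% of the stretch of the path in which the bonds change. The climb to it comes out as a barrier of 75.0 kcal/mol in electronic energy above the minimum at the reactant end of the path at B3LYP-D3(BJ)/def2-SVP in the gas phase. A single point on the same geometry yields a barrier of 71.0 kcal/mol in electronic energy above the minimum at the reactant end of the path at ωB97M-V/def2-TZVP//B3LYP-D3(BJ)/def2-SVP in the gas phase. As for the height, the blind forecast of 48.0 kcal/mol for the barrier in electronic energy above the minimum at the reactant end of the path at B3LYP-D3(BJ)/def2-SVP in the gas phase came out 27.0 kcal/mol too low.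

Next we go past the top and look at the same three distances on the product side, where the ring of three atoms is the thing to watch: 76% into the stretch of the path in which the bonds change, the electronic energy at B3LYP-D3(BJ)/def2-SVP in the gas phase stands at 43.8 kcal/mol above the minimum at the reactant end of the path; C7-O3 is 1.40 Å long (bond order 0.91), C5-O9 is 1.42 Å long (0.88), C5-O3 is 2.18 Å long (0.06).

Regarding the place of the saddle point, the blind forecast that the transition state would be late does not hold: judged by how far the bond changes have come, the transition state is central. The forecast that the path would run in two stages does not hold: the path has a single stage. That leaves the sequence of the bond that breaks and the ring bond that closes, and here the forecast that C5-O3 would change before C7-O3 along the path has the bond orders leaning in its favour: on the way up they put C5-O3 slightly ahead, though not by enough on every measure for a firm call.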